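The bonds to be made and broken are read from the named atoms of `COc1cccc(C[C:4]#[CH:7])c1.C[S:5][OH:8]>>COc1cccc(C/[CH:4]=[CH:7]/[S@:5](C)=[O:8])c1`. The step drawn here, read from left to right, is a syn addition of a sulfenic acid to an alkyne over five centres, giving the vinyl sulfoxide. C4-H8 and C7-S5 form, and O8-H8 breaks. The alkyne, `[CH:7]#[C:4]Cc1cccc(OC)c1`, is terminal: C7 is the end carbon and carries one hydrogen, while C4 is the inner carbon and carries a methylene group. That methylene group links the triple bond to a benzene ring, and a methoxy group stands on the ring meta to it. The other reactant, `C[S:5][OH:8]`, is the sulfenic acid: S5 bears a methyl group and O8, and O8 bears H8. In the product, `COc1cccc(C/[CH:4]=[CH:7]/[S@:5](C)=[O:8])c1`, C4-C7 is drawn as a double bond. C4 bears the former H8 and the methylene group, and C7 bears S5 and its own hydrogen. S5 bears the methyl group, C7 and O8, and the sulfur-oxygen link, single in the acid, is drawn double, which makes the new group a sulfoxide. Across the new double bond the methylene group and S5 are drawn trans, which places H8 and S5 on the same side. The two barriers are taken from the separated molecules; one level serves throughout, B3LYP-D3(BJ)/def2-SVP, for geometries and harmonic frequencies too; free energies are for ideal gases at 1 atm each, 298.15 K; in this class two molecules meet at the saddle point. A free energy of activation holds more than the electronic barrier: the changes in zero-point energy and thermal enthalpy, and the entropy change times minus the temperature. In free energy the barrier of this step reads 21.5 kcal/mol, in electronic energy 9.7 kcal/mol: they differ by the correction, +11.8 kcal/mol. +13.7 kcal/mol is the entropy term by itself: where two molecules moved and turned freely, one unit does so at the saddle point, and the rest has become vibration. The class is counted over 338 steps: their median correction is +10.7 kcal/mol, and four in five of them fall between +9.4 kcal/mol and +12.2 kcal/mol; the step told here lies inside that range. To estimate a further step of this class, add 10.7 kcal/mol to its electronic barrier and expect to be within 1.5 kcal/mol, as for at least four in five counted steps. On this step the rule predicts 20.4 kcal/mol, the calculation finds 21.5 kcal/mol, 1.1 kcal/mol away, inside the margin.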